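`CC(=O)O/[CH:2]=[CH:8]\[CH:9]=[CH2:4].FC(F)(F)[CH:3]=[O:6]`

Start with what the drawing puts on the reacting atoms: an acetoxy group on C2 at one end of the diene chain, a methylene end at C4 on the other, and a trifluoromethyl group on the aldehyde carbon C3, which is double-bonded to O6. The reaction as drawn is `CC(=O)O/[CH:2]=[CH:8]\[CH:9]=[CH2:4].FC(F)(F)[CH:3]=[O:6]>>CC(=O)O[C@H:2]1[CH:8]=[CH:9][CH2:4][C@@H:3](C(F)(F)F)[O:6]1`. The step drawn here, read from left to right, is a hetero-Diels-Alder reaction of a diene with a heterodienophile. Two molecules stand on the left. The diene `CC(=O)O/[CH:2]=[CH:8]\[CH:9]=[CH2:4]` is an enol acetate on a four-carbon chain, drawn with the double bonds C8-C2 and C4-C9 joined through C9-C8, and with the Z arrangement at C8-C2. Its partner `FC(F)(F)[CH:3]=[O:6]` is trifluoroacetaldehyde. One molecule stands on the right, `CC(=O)O[C@H:2]1[CH:8]=[CH:9][CH2:4][C@@H:3](C(F)(F)F)[O:6]1`, a six-membered ring of O6, C2, C8, C9, C4 and C3. Two bonds form: C4-C3 joins the methylene end to the aldehyde carbon, and C2-O6 joins the acetoxy-bearing carbon to the aldehyde oxygen. C8-C2 drops to a single bond, C4-C9 drops to a single bond, C3-O6 drops to a single bond, and C9-C8 rises to a double bond. No atom leaves either molecule. In the product C2 carries two oxygens, the ring oxygen O6 and the acetoxy oxygen. C2 and C3 flank O6 as stereocentres, both drawn with a defined configuration. Each reaction energy is the difference between the separate, relaxed molecules of the two sides: what the product side has, less what the reactant side has; a single level serves throughout, B3LYP-D3(BJ)/def2-SVP in the gas phase, for geometries and harmonic frequencies too; in this class two molecules become one. This step's reaction energy is -38.4 kcal/mol in electronic energy and -33.1 kcal/mol with zero-point energy: a correction of +5.3 kcal/mol. Every vibration keeps some energy even at absolute zero, its zero-point energy; where two molecules join, part of their translation and rotation turns into new vibrations, which add to the product side's zero-point energy. Class aside, over 22,029 computed steps in which two molecules become one, none larger than 28 non-hydrogen atoms, the middle one of the corrections is +4.5 kcal/mol; four in five stay between +3.4 kcal/mol and +5.6 kcal/mol; for a similar step of a class not counted here: add 4.5 kcal/mol to its electronic reaction energy; margin 1.1 kcal/mol. That count is mostly of cycloadditions, though, and a whole class of any kind can lie outside its margin. In this one class 648 steps are counted: median correction +5.0 kcal/mol, four fifths of them between +3.4 kcal/mol and +5.7 kcal/mol; this step lies inside that range. The class's rule gives a further step's reaction energy with zero-point energy as its electronic reaction energy plus 5.0 kcal/mol, give or take 1.6 kcal/mol (how far that range reaches from its median); neither margin says how accurate a reaction energy is at this level: each measures the spread of the correction. Worked on this step, the rule by the count of molecules gives -33.9 kcal/mol; computed: -33.1 kcal/mol; 0.8 kcal/mol apart, inside the count's margin of 1.1 kcal/mol. By the class's rule the estimate is -38.4 kcal/mol plus 5.0 kcal/mol, or -33.4 kcal/mol: a gap of 0.3 kcal/mol to the computed -33.1 kcal/mol, inside that rule's margin of 1.6 kcal/mol; here the class's rule comes nearer.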